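`C[NH:6][C:2]#N.[O:1]=[N:4][NH2:5]`

Student: How high is the barrier for this step, and how does the number depend on the level at which it is evaluated?

Tutor: Start with the bonds. C2-N4 forms and N6-N4 forms, while N6-C2 breaks. Written out, the step is `C[NH:6][C:2]#N.[O:1]=[N:4][NH2:5]>>C[NH:6][N+:4]([O-:1])([C:2]#N)[NH2:5]`. In `C[NH:6][C:2]#N` the cyano carbon C2 is attached to the methylamino nitrogen N6. In `[O:1]=[N:4][NH2:5]` the nitrogen N4 carries the oxygen O1 and the amino nitrogen N5. In the product `C[NH:6][N+:4]([O-:1])([C:2]#N)[NH2:5]` N4 holds four neighbours: O1, N5, C2 and N6. It is drawn with a positive formal charge, and O1 with a negative one. So N4 has gone in between N6 and C2. At the saddle point the atoms C2, N4 and N6 form a three-membered ring, and O1 and N5 stand outside that ring.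

The saddle point and the minima on both sides of it were optimised at B3LYP-D3(BJ)/def2-SVP. Every other level named below is a single point on those structures.

Now the questions. What does the step cost? And what happens to that cost when a different level evaluates the same structures?

A convention before any energy: unless something else is named, an energy here is an electronic energy at B3LYP-D3(BJ)/def2-SVP in the gas phase, and a barrier is counted from the separated molecules.

Take the shifts before the barriers. The level with the same name, minus its dispersion term, comes next: in electronic energy in the gas phase, the change from B3LYP-D3(BJ)/def2-SVP to B3LYP/def2-SVP//B3LYP-D3(BJ)/def2-SVP raises the barrier, counted from the separated molecules, by 4.6 kcal/mol. Then the third level: in electronic energy in the gas phase, the change from B3LYP-D3(BJ)/def2-SVP to ωB97M-V/def2-TZVP//B3LYP-D3(BJ)/def2-SVP raises the barrier, counted from the separated molecules, by 9.7 kcal/mol.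

Finally the barriers themselves, in the same order of levels: keeping the structures of the saddle point and of the minima on both sides as B3LYP-D3(BJ)/def2-SVP gave them, the barrier in electronic energy above the separated molecules in the gas phase is 76.2 kcal/mol at B3LYP-D3(BJ)/def2-SVP, 80.8 kcal/mol at B3LYP/def2-SVP and 85.9 kcal/mol at ωB97M-V/def2-TZVP.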